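`CN(C)C(=O)[CH:9]=[N+:8]=[N-:7].FC(F)[C:2]#[CH:1]>>CN(C)C(=O)[C@H:9]1[N:8]=[N:7][CH:1]=[C:2]1C(F)F`

`[CH2:9]=[N+:8]=[N-:7].FC(F)[C:2]#[CH:1]>>FC(F)[C:2]1=[CH:1][N:7]=[N:8][CH2:9]1`

The pair shown is made of two reactions of a single class: from left to right as drawn, a 1,3-dipolar cycloaddition of a diazo compound to an alkyne each time.

Both reactions have the same alkyne on the left-hand side, a terminal one in which C1 carries hydrogen and C2 carries the difluoromethyl group. Beside it stands a diazo compound, with its chain C9, N8, N7, a double bond C9-N8, a formal positive charge on N8 and a formal negative charge on N7. On the right-hand side of each reaction stands one neutral molecule with a ring of five atoms: C9, N8, N7, C1 and C2. Two bonds form, C9-C2 and N7-C1, and these are the bonds that the right-hand side has and the left-hand side has not. No link between two atoms is gone, yet C9-N8 drops to a single bond, and C2-C1, a triple bond on the left-hand side, is a double bond in the ring. The one group that is changed sits on C9: the dimethylcarbamoyl member has a dimethylcarbamoyl group there, bound through its carbonyl carbon, where the hydrogen member has a hydrogen. On both sides of each reaction, that group stands directly on C9, an atom whose bonds change, and in the ring C9 lies between N8 and C2.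

In the solvent model no structure is relaxed again: reactants and products stand as optimised in the gas phase; lower means further towards the negative; at 1.0 kcal/mol or less apart, two reaction energies are too close to call; the reaction energies compared are electronic ones, from the single level B3LYP-D3(BJ)/def2-SVP; either member's reaction energy is a difference between the separate, relaxed molecules of the two sides: right-hand side less left-hand side.

In the gas phase, -55.9 kcal/mol is computed as the reaction energy of the dimethylcarbamoyl member, -58.7 kcal/mol as that of the hydrogen member; the two differ by 2.8 kcal/mol, with the hydrogen member the lower.

The reaction energies in a conductor-like polarizable continuum model of toluene are -54.7 kcal/mol (the dimethylcarbamoyl member) and -59.5 kcal/mol (the hydrogen member): a difference of 4.8 kcal/mol, and the hydrogen member lies lower.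

The difference, the hydrogen member's reaction energy less the dimethylcarbamoyl member's, is itself a reaction energy: that of a formal exchange, the hydrogen member's reaction run forwards and the dimethylcarbamoyl member's run backwards.

Between the gas phase and the conductor-like model of toluene the shifts in reaction energy are +1.2 kcal/mol for the dimethylcarbamoyl member, -0.8 kcal/mol for the hydrogen member: the difference goes from -2.8 kcal/mol to -4.8 kcal/mol, a change of 2.0 kcal/mol.

In this class, where 329 pairs of 315 reactions are counted, a reaction energy shifts by 0.5 kcal/mol in the median, a difference by 0.3 kcal/mol (sizes only); eight in ten differences change by 0.8 kcal/mol at most; 261 pairs can be ranked in the gas phase, and in the conductor-like model of toluene the ranking is unchanged in 241, reversed in none and lost, as too close, in 20; this pair is part of that count.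

For a pair of the class that was not counted, the difference in the gas phase is kept as the estimate in the conductor-like model of toluene, with 0.8 kcal/mol either way covering eight cases out of ten; of the 261 ranked pairs the ranking survives in 241; one reaction energy alone shifts by 0.5 kcal/mol in the median, more than the 0.3 kcal/mol of a difference but short of double; the counts compare one setting with the other and give no verdict on the continuum model.

Held against that rule, this pair's difference changes by 2.0 kcal/mol, outside the rule's 0.8 kcal/mol; in the gas phase as in the conductor-like model of toluene, the lower reaction energy belongs to the hydrogen member.

How often such an estimate holds was counted on some computed cases of the class; for further cases it may hold less often.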